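The bonds that have to be made and broken can be read from the labelled reaction: `CC(=O)[C:8]#[N+:6][O-:5].C/[CH:2]=[N:1]/C>>CC(=O)[C:8]1=[N:6][O:5][C@H:2](C)[N:1]1C`. The step drawn here, read from left to right, is a 1,3-dipolar cycloaddition of a nitrile oxide to an imine. C8-N1 and O5-C2 are the two bonds to be made, and both are new links between the two molecules. C8 and O5 come from the nitrile oxide, N1 and C2 from the imine. On the breaking side, no pair of atoms comes apart outright. C8-N6, drawn as a triple bond, drops to a double bond. N1-C2, drawn as a double bond, drops to a single bond. The nitrile oxide, `CC(=O)[C:8]#[N+:6][O-:5]`, is a chain of three reacting atoms, C8, N6 and O5, with a formal plus charge on N6 and a formal minus charge on O5. C8 carries an acetyl group, and that carbonyl is drawn unchanged in the product. The imine, `C/[CH:2]=[N:1]/C`, carries a methyl group and a hydrogen on C2 and a methyl group on N1, and it is drawn with the two methyl groups on opposite sides of N1-C2. The product, `CC(=O)[C:8]1=[N:6][O:5][C@H:2](C)[N:1]1C`, is a neutral five-membered ring made of C8, N6, O5, C2 and N1, with both formal charges gone. In it C8 bears the acetyl group, N1 bears its methyl group and three single bonds, and C2 is a stereocentre bearing methyl, hydrogen, O5 and N1. Barriers from the separated molecules, in electronic energy, in the gas phase, on geometries optimised at B3LYP-D3(BJ)/def2-SVP. The barrier of this step: 10.7 kcal/mol at M06-2X/def2-TZVP; 8.8 kcal/mol at ωB97M-V/def2-TZVP; the move, -1.9 kcal/mol. The 57 steps of its class computed alike show -2.5 kcal/mol in the median for that change, eight of ten between -3.3 kcal/mol and -1.6 kcal/mol: this step lies inside that span. The barrier at M06-2X/def2-TZVP with the class's median added came within 0.9 kcal/mol of the barrier at ωB97M-V/def2-TZVP in eight of ten or more of these steps: allow for as much on a next step of the class. This step's own sum, 8.2 kcal/mol, misses its barrier at ωB97M-V/def2-TZVP by 0.6 kcal/mol: within the allowance; taken as it is, the barrier at M06-2X/def2-TZVP misses that at ωB97M-V/def2-TZVP by 1.9 kcal/mol; this step is itself among the 57 steps counted.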